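Put yourself in the forecaster's seat. You have the structures, the list of bonds that change and the question, and you have no number from the calculation: no energy, no length, no charge. Here is the step as drawn: `c1cc(-c2ccncc2)[n:7][c:5]([N:3]=[N+:9]=[N-:2])c1>>c1cc(-c2ccncc2)[n:7]2[n:2][n:9][n:3][c:5]2c1`. As drawn, from left to right, this step is an azide-tetrazole ring closure.

Now read the drawing with me. What is attached to what? The azide chain runs from C5 through N3 and N9 to the terminal nitrogen N2, and C5 is bonded to the ring nitrogen N7. On the other side of N7 the ring carries a pyridyl group. N7-N2 forms, and nothing is drawn as breaking. On the right of the arrow you see a five-membered ring fused to the six-membered ring.

So what would you reason from that? The forecaster reasoned that N2 would swing toward N7 as the azide bends. It thought that the two atoms would already be held close by the chain, so that the cost of bringing them together should stay small. It pictured a pericyclic-like closure of a conjugated system. The forecaster thought that the pyridyl group should draw density away from N7 and slightly raise the barrier. From this it guessed a value for the barrier. And how far should the new bond have come at the top of the climb? The forecaster expected a bond still unfinished at the saddle point, and it guessed a length for N7-N2 there. It expected a central transition state from the balance between bending the azide and gaining the stabilization of the closed ring.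

Now open the calculation. Before any energy, you need the terms: the level is ωB97M-V/def2-TZVP//B3LYP-D3(BJ)/def2-SVP in the gas phase and the energies are given in free energy (low modes after Grimme, 1 M), unless something else is named; a barrier is counted from the minimum at the reactant end of the path. So how high is the climb from the open azide? The calculation gives a barrier of 20.5 kcal/mol in free energy (low modes after Grimme, 1 M) above the minimum at the reactant end of the path at ωB97M-V/def2-TZVP//B3LYP-D3(BJ)/def2-SVP in the gas phase. The blind forecast of 22.0 kcal/mol for the barrier in free energy (low modes after Grimme, 1 M) above the minimum at the reactant end of the path at ωB97M-V/def2-TZVP//B3LYP-D3(BJ)/def2-SVP in the gas phase was 1.5 kcal/mol too high, which counts as a hit.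

And how do the two ends of the path compare? Here you have a reaction energy in free energy (low modes after Grimme, 1 M) between the minima at the two ends of the path at ωB97M-V/def2-TZVP//B3LYP-D3(BJ)/def2-SVP in the gas phase that comes to 0.1 kcal/mol.

What does the top of the climb look like? Its structure has a single imaginary frequency of 292i cm-1. Along the path the bonds change in one stage.

Next take the new bond, the one this closure is about. How long is it at the saddle point? The optimised structure has N7-N2 measuring 1.96 Å at the transition state. The forecast of 2.00 Å for N7-N2 was 0.04 Å too long, which counts as a hit. The closed ring has N7-N2 measuring 1.36 Å at the product end of the path.

Now widen your view to the other bonds on the list. For this, charges are IAO charges and bond orders are Wiberg bond orders in the IAO basis, at B3LYP-D3(BJ)/def2-SVP. The saddle point holds N7-N2 with a bond order of 0.48 at the transition state, alongside C5-N3 with a bond order of 1.19 and N9-N2 with a bond order of 2.06.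

What about the two atoms that meet? Start at the ring nitrogen: the calculation sets a charge of -0.33 e on N7 at the reactant end of the path against a charge of -0.18 e on N7 at the transition state. The azide terminus shows a charge of -0.13 e on N2 at the reactant end of the path against a charge of -0.09 e on N2 at the transition state.

Last, you can place the saddle point along the path. N7-N2 stands at 39% of its change in bond order. On the position of the transition state, the blind forecast that the transition state would be central does not hold: the saddle point is early.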